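`CO[C@@H:5]1[C:7](=O)[CH:4]=[C:2]1O[Si](C)(C)C>>CO/[CH:5]=[C:2](/O[Si](C)(C)C)[CH:4]=[C:7]=O`

`CO[C@@H:5]1[C:7](=O)[CH:4]=[C:2]1c1cccnc1>>CO/[CH:5]=[C:2](/c1cccnc1)[CH:4]=[C:7]=O`

As drawn, from left to right, either reaction is an electrocyclic ring opening of a cyclobutenone to a vinylketene.

The single change between the two structures is the group on C2: the trimethylsiloxy member carries a trimethylsiloxy group there, joined through its oxygen, and the 3-pyridyl member carries a 3-pyridyl ring, joined through a ring carbon. Everything else is common to both. Each reactant is a four-membered carbon ring that holds a ketone and one carbon-carbon double bond, with a methoxy group and a hydrogen on the ring's one saturated carbon. In the labelled drawing, C7 is the carbonyl carbon, C4 and C2 are the ends of the ring double bond, and C5 is the saturated carbon. In both reactions C7-C5 breaks and the ring opens. C4-C2 drops to a single bond, while C2-C5 and C7-C4 each rise to a double bond. The varied group stands on an atom that loses no bond outright, directly next to C5, one end of the breaking bond. Each product is an open chain with the methoxy group on C5, the varied group on C2, and a ketene unit made up of C4, C7 and the oxygen.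

No structure is optimised anew for either level: the geometries are those of B3LYP-D3(BJ)/def2-SVP; the kind of energy and the medium stay the same throughout: electronic energy, in the gas phase; gaps of 1.0 kcal/mol or less are left uncalled; both members' barriers are counted from the reactant at its lowest located minimum.

The barriers at M06-2X/def2-TZVP are 37.5 kcal/mol for the trimethylsiloxy member and 36.2 kcal/mol for the 3-pyridyl member; between the two lies a gap of 1.3 kcal/mol, the 3-pyridyl member being the lower.

At ωB97M-V/def2-TZVP one finds a barrier of 38.7 kcal/mol for the trimethylsiloxy member and of 37.4 kcal/mol for the 3-pyridyl member, a gap of 1.3 kcal/mol with the 3-pyridyl member as the lower.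

The barriers move by +1.2 kcal/mol for the trimethylsiloxy member and by +1.2 kcal/mol for the 3-pyridyl member between M06-2X/def2-TZVP and ωB97M-V/def2-TZVP; the gap, the 3-pyridyl member's barrier less the trimethylsiloxy member's, stays at -1.3 kcal/mol: unchanged to the tenth.

Across 350 counted pairs of 307 reactions in this class, by size, the median move is 0.8 kcal/mol for a barrier and 0.2 kcal/mol for a gap, and eight gaps of ten move by 0.4 kcal/mol or less; of the 223 pairs whose gap is called at M06-2X/def2-TZVP, the order at ωB97M-V/def2-TZVP is the same in 205, the reverse in none and too close to call in 18; this pair is one of those counted.

Should a further pair of this class come up, the gap at M06-2X/def2-TZVP stands for the gap at ωB97M-V/def2-TZVP, give or take 0.4 kcal/mol in eight cases of ten; a barrier by itself moves by 0.8 kcal/mol in the median, at least twice as far as a gap (0.2 kcal/mol); the 0.4 kcal/mol comes from the spread of the gaps' moves and says nothing of the error of either level.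

This pair's gap moves by 0.0 kcal/mol, within the allowance of 0.4 kcal/mol; the pair's order holds: the 3-pyridyl member has the lower barrier at M06-2X/def2-TZVP and at ωB97M-V/def2-TZVP.

How often such an estimate holds was counted on some computed cases of the class; for further cases it may hold less often.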